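Take a look at this reaction with me: `CN=[C:7]=[N:2]c1ccccc1Cl.C[C:6](=[O:5])[OH:3]>>C/N=[C:7](/[NH:2]c1ccccc1Cl)[O:5][C:6](C)=[O:3]`. What sits on the reacting atoms? Start with C7, the central carbon of `CN=[C:7]=[N:2]c1ccccc1Cl`. It has two neighbours, both of them nitrogen, and a double bond to each. One of these nitrogens is N2; the other carries a methyl group. And what does N2 carry? Besides C7 it has a benzene ring, bound through one ring carbon, and the chlorine stands on the ring carbon right next to that one. As drawn, N2 has no hydrogen on it.

Now the other molecule, `C[C:6](=[O:5])[OH:3]`, which is acetic acid. Its carbon C6 bears a methyl group, a double bond to O5 and a single bond to O3, and O3 holds the acidic hydrogen H3. The drawn product is `C/N=C(/Nc1ccccc1Cl)OC(C)=O`.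

As drawn, from left to right, this step is an addition of a carboxylic acid to a carbodiimide over a ring of six, giving the O-acylisourea.

What has to change to get from one side to the other? Follow H3 to begin with. On the left it sits on O3, on the right on N2. So O3-H3 breaks and N2-H3 forms. Now follow O5. On the left it is bound to C6 alone, on the right it is bound to C7 as well, which means that C7-O5 forms. That makes two bonds that form and one that breaks.

What happens to the bonds around them? At C7, N2-C7 drops to a single bond, while the double bond to the nitrogen with the methyl group stays in the drawing. At C6, O5-C6 drops to a single bond and C6-O3 rises to a double bond. Do you see what that does to the two oxygens? They trade roles: O3 began as the hydroxyl oxygen and ends as the carbonyl oxygen, and O5 began as the carbonyl oxygen and ends as the bridge between C6 and C7. In the product, C7 carries three neighbours: the nitrogen with the methyl group, N2 with its chlorinated ring and the former H3, and O5 with the acetyl group.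

Counted from the complex of the two partners, the energies are electronic, at B3LYP-D3(BJ)/def2-SVP in the gas phase; how far a bond has come is measured by the share made of its change in Wiberg bond order from end to end of the path. This step's barrier is 18.6 kcal/mol and its reaction energy -1.4 kcal/mol. The saddle point in numbers: N2-H3 1.19 Å (bond order 0.52), C7-O5 2.01 Å (bond order 0.28) and O3-H3 1.30 Å (bond order 0.35). There the three forming and breaking bonds have come 48% of their way on the mean; in its class, 47 steps computed alike, the median is 48% and eight of ten lie between 43% and 51%: this step lies inside that span. These steps split at their median reaction energy, -5.9 kcal/mol: the more downhill half has its saddle points at a median of 47%, the other half at 50%: in this class the bonds have come less far at the saddle points of the more downhill steps; this step is of the less downhill half. Beside two other classes computed alike, from the most downhill on, each with its median reaction energy and the median of how far the bonds have come at its saddle points: a 1,3-dipolar cycloaddition of a sulfine (a thiocarbonyl oxide) to an alkyne, 695 steps: -56.6 kcal/mol, 30%; a 1,3-dipolar cycloaddition of an azide to an alkene, 507 steps: -20.3 kcal/mol, 35%; this step's class, 47 steps: -5.9 kcal/mol, 48%. A next step of this step's class has 5 points to allow for around the class's median: eight of ten or more of its steps keep within that; less far the more downhill that next step is. At the more reliable ωB97M-V/def2-TZVP the median reaction energy for the 1,3-dipolar cycloaddition of a sulfine to an alkyne would be about -49 kcal/mol in place of -56.6 kcal/mol.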